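I start with what is drawn. The reactant `[O:3]=[C:2]1[C@H:7]2CC[C@@H:5]1[CH:4]=[C:9]2[N+](=O)[O-]` is a bridged bicycle. C2 carries the ketone oxygen O3, and C2 is the one-atom bridge between the bridgeheads C5 and C7. C5 and C7 each carry one hydrogen. A chain of two methylene groups links them on one side. On the other side stands the double bond between C4 and C9. C4 carries one hydrogen. C9 carries the nitro group, and C9 is bonded to C7. C4 is bonded to C5. So the nitro group sits next to one bridgehead and two bonds away from the other. The two bonds to C2 differ as drawn.

Now the whole change: `O=[N+]([O-])[C:9]1=[CH:4][C@H:5]2CC[C@@H:7]1[C:2]2=[O:3]>>[O+:3]#[C-:2].O=[N+]([O-])[C:9]1=[CH:7]CC[CH:5]=[CH:4]1`. Two molecules come out. One is `[C-:2]#[O+:3]`, carbon monoxide, made of C2 and O3. The other is `O=[N+]([O-])[C:9]1=[CH:7]CC[CH:5]=[CH:4]1`, and its ring has six atoms. The nitro group stays on C9.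

I list the bonds. C5-C2 breaks. C7-C2 breaks. Nothing forms, and C5 and C7 stay unbonded to each other. C5-C4 rises to a double bond. C9-C7 rises to a double bond. C4-C9 drops to a single bond. The carbon-oxygen bond goes from double in the ketone to triple in carbon monoxide.

That leaves three open questions. Where on the path does the transition state lie? How high is it? Do C5-C2 and C7-C2 change together or one after the other?

I fix my terms now. Energies are given in electronic energy at B3LYP-D3(BJ)/def2-SVP in the gas phase, unless something else is named, and a barrier is counted from the minimum at the reactant end of the path. Also, by bond order is meant the Wiberg bond order in the IAO basis, by charge the IAO charge.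

I begin at the reactant end and look at the two bonds to C2. 2% into the stretch of the path in which the bonds change, the electronic energy at B3LYP-D3(BJ)/def2-SVP in the gas phase stands at 8.2 kcal/mol above the minimum at the reactant end of the path; C5-C2 is 1.69 Å long (bond order 0.81), C7-C2 is 1.57 Å long (0.88).

Next I look for the top of the path. The transition state comes at 51% of the stretch of the path in which the bonds change. I note the position too: judged by how far the bond changes have come, the transition state is central. Now the height. The summit stands at a barrier of 30.1 kcal/mol in electronic energy above the minimum at the reactant end of the path at B3LYP-D3(BJ)/def2-SVP in the gas phase. The second figure for the climb is a barrier of 33.7 kcal/mol in electronic energy above the minimum at the reactant end of the path at ωB97M-V/def2-TZVP//B3LYP-D3(BJ)/def2-SVP in the gas phase.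

I turn to the sequence of the two breaking bonds. Is there an intermediate stop between them? Along the path the bonds change in one stage. And at the summit, which of the two has come further? C5-C2 is further along than C7-C2 at the transition state. I take each bond on its own now: C5-C2 reaches half of its change at 39% of the stretch of the path in which the bonds change, and C7-C2 reaches half of its change at 52% of that stretch.

Then I go to the product end of the stretch. C2 and O3 are on their way out as carbon monoxide. What remains of the two bonds to C2 there? 96% into the stretch of the path in which the bonds change, the electronic energy at B3LYP-D3(BJ)/def2-SVP in the gas phase stands at 15.6 kcal/mol above the minimum at the reactant end of the path; C5-C2 is 2.68 Å long (bond order 0.05), C7-C2 is 2.54 Å long (0.07).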